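What does this step do to its atoms, and what stands on each of them as drawn?

Start from the drawing, `[N-:9]=[N+:5]=[O:4].COC(=O)c1ccc([C:7]#[C:3]C)cc1>>COC(=O)c1ccc(-[c:7]2[o:4][n:5][n:9][c:3]2C)cc1`, and read off what stands on the reacting atoms: C7 carries a benzene ring and C3 carries a methyl group.

As drawn, from left to right, this step is a 1,3-dipolar cycloaddition of nitrous oxide to an alkyne.

On the left stand two molecules. One is nitrous oxide, `[N-:9]=[N+:5]=[O:4]`, an open chain of three atoms with N5 in the middle and O4 and N9 at its ends. Each end has N5 as its one neighbour. As drawn, N5 bears a formal positive charge and N9 a formal negative charge. The other molecule, `C[C:3]#[C:7]c1ccc(C(=O)OC)cc1`, is an alkyne with its triple bond between C7 and C3. Neither of these two carbons bears a hydrogen. On the benzene ring, a methyl ester group stands para to C7.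

On the right stands one molecule, `COC(=O)c1ccc(-[c:7]2[o:4][n:5][n:9][c:3]2C)cc1`, which holds every atom of both reactants. Beside its benzene ring it has a new five-membered ring. Two bonds are new: O4-C7 forms and N9-C3 forms. The ring runs from C7 through O4, N5, N9 and C3 and back to C7. No bond is gone. C7-C3, a triple bond on the left, is a ring bond on the right. O4-N5 and N5-N9, each drawn double on the left, are ring bonds on the right as well. The formal charges on N5 and N9 are absent from the drawing of the product.

By reaction energy is meant the difference between the separate, relaxed molecules of the two sides; all energies are electronic energies in the gas phase; one set of geometries, optimised at B3LYP-D3(BJ)/def2-SVP, serves both levels.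

From B3LYP-D3(BJ)/def2-SVP to B3LYP-D3(BJ)/def2-TZVP this step's reaction energy goes from -43.4 kcal/mol to -37.5 kcal/mol, a shift of +5.9 kcal/mol.

For this class (119 counted steps), the median shift is +5.8 kcal/mol, with eight of ten between +5.3 kcal/mol and +6.3 kcal/mol; this step is among those counted and lies inside that span.

As to a further step of the class, its reaction energy at B3LYP-D3(BJ)/def2-SVP plus 5.8 kcal/mol stands for the one at B3LYP-D3(BJ)/def2-TZVP, allowing 0.5 kcal/mol (how far that span reaches from its median); what the margin covers is the shift's spread among the counted steps, not the error of either level.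

Worked on this step, -43.4 kcal/mol plus 5.8 kcal/mol makes -37.6 kcal/mol; the calculation at B3LYP-D3(BJ)/def2-TZVP has -37.5 kcal/mol; the difference, 0.1 kcal/mol, is inside the margin; if the 5.8 kcal/mol is left out, the gap comes to 5.9 kcal/mol.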